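Both reactions start from the same diene, `[CH2:4]=[CH:8][C:1](=[CH2:5])OC`, which carries a methoxy group on C1 and has its two methylene ends at C4 and C5. The partner alkene differs in one group: the cyano member uses `C/[CH:3]=[CH:9]/C#N`, the nitro member `C/[CH:3]=[CH:9]/[N+](=O)[O-]`. Both alkenes carry a methyl group on C3, and the varied group stands on C9, directly on an atom that gains a bond. Two bonds form, C4-C9 and C5-C3, and a six-membered ring closes in the product. C8-C1 rises to a double bond, while C4-C8, C1-C5 and C9-C3 each drop to a single bond. In both members the reacting atoms form a ring of six atoms at the transition state, on the exo path.

The forecaster reasoned that a nitro group would withdraw electrons more strongly than a cyano group. It expected the nitro group to polarize the double bond of the alkene more and to bring the accepting orbital of the alkene closer to the diene. The forecaster thought that the methyl group on C3 would raise both barriers equally and would not separate the two members. The forecaster concluded that the nitro member should have the lower barrier, and it guessed a definite size for the gap between the two.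

Unless something else is named, an energy here is an electronic energy at ωB97M-V/def2-TZVP on geometries from B3LYP-D3(BJ)/def2-SVP in the gas phase, and a barrier is counted from the separated molecules. The blind forecast that the nitro member would have the lower barrier holds: the barrier in electronic energy above the separated molecules at ωB97M-V/def2-TZVP//B3LYP-D3(BJ)/def2-SVP in the gas phase for the nitro member, 17.1 kcal/mol, is lower than that for the cyano member, 21.4 kcal/mol. Between the members, the barrier in electronic energy above the separated molecules at ωB97M-V/def2-TZVP//B3LYP-D3(BJ)/def2-SVP in the gas phase of the cyano member lies 4.3 kcal/mol above that of the nitro member. As for the size of that gap, the blind forecast of 4.0 kcal/mol for the gap by which the nitro member would lie below the other, both barriers taken in electronic energy above the separated molecules at ωB97M-V/def2-TZVP//B3LYP-D3(BJ)/def2-SVP in the gas phase, came out 0.3 kcal/mol too small, which counts as a hit.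

What remains is the transition state of each member, taken one bond at a time. By bond order is meant the Wiberg bond order in the IAO basis, at B3LYP-D3(BJ)/def2-SVP. The varied group stands on C9. The bond to ask about next is C4-C9, the new bond at that atom. The share of its change in bond order that C4-C9 has made at the transition state of the nitro member, 23%, is smaller than that at the transition state of the cyano member, 29%. The other new bond is C5-C3, which joins the methyl-bearing C3 to the methylene end next to C1. The two members are about the same in the mean share of their change in bond order that the two forming bonds have made and the share of its change in bond order that C5-C3 has made, all at the transition state. Within each member the two forming bonds can be set against each other: at the transition state of the nitro member, C5-C3 is further along than C4-C9, and at the transition state of the cyano member, C5-C3 is further along than C4-C9. How evenly the two bonds change is a separate question, and the synchronicity addresses it. The synchronicity at the transition state of the cyano member, 0.75, is larger than that at the transition state of the nitro member, 0.65. For the place of the saddle point along the path, the transition state is early in both members.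

The step ends in the ring product, with the methoxy group on the new double bond C8-C1 in both members. The reaction energy in electronic energy between the separate, relaxed molecules of the two sides at ωB97M-V/def2-TZVP//B3LYP-D3(BJ)/def2-SVP in the gas phase for the cyano member, -46.4 kcal/mol, is higher than that for the nitro member, -49.6 kcal/mol. As a last point on the energies, the barrier in electronic energy above the separated molecules at B3LYP-D3(BJ)/def2-SVP in the gas phase for the nitro member, 9.5 kcal/mol, is lower than that for the cyano member, 14.7 kcal/mol.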